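Which bonds change in the step `Brc1ccc([C:5]([CH:9]=[C:3]=[O:2])=[O:4])cc1.FC(F)(F)[CH:7]=[O:6]>>FC(F)(F)[C@@H:7]1[O:4][C:5](c2ccc(Br)cc2)=[CH:9][C:3](=[O:2])[O:6]1`, and what barrier does the calculation give for it?

Two bonds have to be made, O4-C7 and C3-O6, and no bond has to be broken outright. Three double bonds have to drop to single bonds: O4-C5, C9-C3 and C7-O6. C5-C9, drawn single, rises to a double bond. The bookkeeping balances: three bond orders are given up, and the two new bonds and C5-C9 supply three.

The ketene partner `[O:2]=[C:3]=[CH:9][C:5](=[O:4])c1ccc(Br)cc1` supplies the chain O4, C5, C9, C3, O2. Its C3 is the central carbon of the ketene unit, double-bonded to both C9 and O2, and C5 is the carbonyl carbon that bears the bromophenyl ring. The aldehyde `[O:6]=[CH:7]C(F)(F)F` supplies O6 and C7, and C7 bears a hydrogen and the trifluoromethyl group. Neither the bromophenyl ring nor the trifluoromethyl group has a bond among those that change; both stay as substituents on C5 and C7.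

The product `[O:2]=[C:3]1[CH:9]=[C:5](c2ccc(Br)cc2)[O:4][C@@H:7](C(F)(F)F)[O:6]1` contains a six-membered ring with two oxygen atoms in it. Read round that ring, the atoms run C7, O4, C5, C9, C3, O6 and back to C7. O2 stays outside the ring as the carbonyl oxygen on C3, and C3 ends up joined to O2, O6 and C9. C5 keeps O4 as a single-bonded neighbour and is double-bonded to C9, which still carries its hydrogen. C7, with its hydrogen, the trifluoromethyl group, O4 and O6 around it, is the one stereocentre of the product; the reactants have none. The product holds every atom of both partners, so the step is a pure addition.

Each number in a solvent rests on single points at the gas-phase geometries, in electronic energy at B3LYP-D3(BJ)/def2-SVP, and is set against the gas phase; the barrier is counted from the complex of the two partners; up to 0.5 kcal/mol counts as about the same. The calculation finds for this step a barrier of 6.7 kcal/mol in the gas phase. For acetonitrile, the conductor-like model raises the barrier by 0.4 kcal/mol; SMD raises it by 0.1 kcal/mol: both count as about the same as in the gas phase. For toluene, the conductor-like model raises the barrier by 0.2 kcal/mol; SMD leaves it unchanged to the tenth of a kcal/mol: both count as about the same as in the gas phase. Between the two solvents in the conductor-like model the barrier differs by 0.2 kcal/mol, which counts as about the same. By charge is meant the IAO charge. The labelled atoms are O2, C3, C9, C5 and O4 of the ketene partner and O6 and C7 of the aldehyde, and at them O4-C7 and C3-O6 form, C5-C9 rises to a double bond, and O4-C5, C9-C3 and C7-O6 drop to single bonds. The labelled atoms bear about as much charge, whatever its sign, at the transition state as at the reactant end of the path. In every 100 steps computed alike whose labelled atoms bear about as much charge, signs aside, at the transition state, acetonitrile in the conductor-like model lowers the barrier in 46, raises it in 18 and leaves it about the same in 36: this step belongs to the 36 with about the same barrier; in SMD acetonitrile leaves this step's barrier about the same.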